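The forecaster saw the structures, the bonds that change, the level and the medium. It saw no number of the calculation. I stay with that view for a moment and read the step as drawn: `COC(OC)[CH2:8][OH:4].C[C:1](C(F)(F)F)=[O:9]>>COC(OC)[CH:8]=[O:4].C[C@H:1](C(F)(F)F)[OH:9]`.

As drawn, from left to right, this step is an uncatalysed transfer of two hydrogens from an alcohol to a carbonyl group.

Partner A is `COC([CH2:8][OH:4])OC`, which bears H4, O4, H8 and C8, and partner B is `C[C:1](=[O:9])C(F)(F)F`, which bears C1 and O9. On partner A, C8 carries O4 and H8, and O4 carries H4. C8 is also joined to a carbon with two methoxy groups. On partner B, C1 carries O9, a methyl group and a trifluoromethyl group. So H8-C1 and H4-O9 form, and H8-C8 and O4-H4 break. C8-O4 rises to a double bond, and C1-O9 drops to a single bond.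

Now the forecaster's line of thought. The forecaster reasoned that H8 would move as a hydride from C8 to C1. It reasoned that H4 would move as a proton from O4 to O9 in the same event. The forecaster thought that breaking a carbon-hydrogen bond with no catalyst would be costly. It argued that the trifluoromethyl group should make C1 an excellent hydride acceptor and should bring the barrier down. The forecaster expected the lone pair on O4 to assist the departure of H8. The forecaster judged that the whole step would be close to thermoneutral or mildly exothermic. The forecaster concluded that the transition state would be central. It guessed one figure for the barrier, and it guessed a stretched length for each of H8-C8 and O4-H4. Both bonds should be partly broken at the saddle point.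

I leave the forecast there and turn to the calculation. I need the energies next. The level is ωB97M-V/def2-TZVP//B3LYP-D3(BJ)/def2-SVP in the gas phase and the energies are given in electronic energy, unless something else is named; a barrier is counted from the complex of the two partners. I go straight to the height of the climb.

The barrier in electronic energy above the complex of the two partners in the gas phase, always with the saddle point and the minima on both sides as optimised at B3LYP-D3(BJ)/def2-SVP, comes to 30.7 kcal/mol at B3LYP-D3(BJ)/def2-SVP, 33.2 kcal/mol at B3LYP/6-31G(d), 31.5 kcal/mol at B3LYP-D3(BJ)/def2-TZVP, 35.6 kcal/mol at M06-2X/6-311+G(d,p) and 35.8 kcal/mol at ωB97M-V/def2-TZVP. The blind forecast of 32.0 kcal/mol for the barrier in electronic energy above the complex of the two partners at ωB97M-V/def2-TZVP//B3LYP-D3(BJ)/def2-SVP in the gas phase was 3.8 kcal/mol too low.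

What separates the two ends of the path? The calculation has a -1.1 kcal/mol reaction energy in electronic energy between the minima at the two ends of the path at ωB97M-V/def2-TZVP//B3LYP-D3(BJ)/def2-SVP in the gas phase.

What does bending each partner into its saddle-point shape cost? The electronic distortion energy of partner B at B3LYP-D3(BJ)/def2-SVP in the gas phase, 17.3 kcal/mol, is smaller than that of partner A, 48.7 kcal/mol. Against that stands an electronic interaction energy of -47.1 kcal/mol between the two distorted partners at the transition state at B3LYP-D3(BJ)/def2-SVP in the gas phase.

I check the frontier orbitals of the two partners next. The gap from the HOMO of partner A to the LUMO of partner B at B3LYP-D3(BJ)/def2-SVP, 5.3 eV, is smaller than the gap from the HOMO of partner B to the LUMO of partner A at B3LYP-D3(BJ)/def2-SVP, 9.4 eV.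

Now the geometry, one breaking bond at a time. Take H8-C8. The path opens with H8-C8 at 1.10 Å at the reactant end of the path and then passes through H8-C8 at 1.35 Å at the transition state. The forecast of 1.35 Å for H8-C8 was exactly right, which counts as a hit.

Now O4-H4. The path opens with O4-H4 at 0.97 Å at the reactant end of the path and then passes through O4-H4 at 1.18 Å at the transition state. The forecast of 1.15 Å for O4-H4 was 0.03 Å too short, which counts as a hit.

I turn to the two new bonds. The optimised saddle point has H8-C1 at 1.35 Å and H4-O9 at 1.20 Å. The path closes with H8-C1 at 1.10 Å at the product end of the path and H4-O9 at 0.97 Å.

Lengths alone leave me short of electrons, so I move to bond orders and charges. The bond orders are of Wiberg's kind, in the IAO basis and the charges are IAO charges, at B3LYP-D3(BJ)/def2-SVP. The bond order of H8-C8 at the transition state, 0.46, and that of O4-H4, 0.45, are about the same. The bond order of H8-C1 at the transition state, 0.45, and that of H4-O9, 0.42, are about the same. The two carbon-oxygen bonds show a C8-O4 bond order of 1.33 at the transition state and a C1-O9 bond order of 1.31.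

Where does the charge go? On partner A I read C8 with a charge of -0.05 e at the reactant end of the path and then C8 with a charge of 0.13 e at the transition state. On partner B I read C1 with a charge of 0.37 e at the reactant end of the path and then C1 with a charge of 0.23 e at the transition state. For the oxygen of partner B I read O9 with a charge of -0.37 e at the reactant end of the path and then O9 with a charge of -0.46 e at the transition state. Partner A has given up 0.23 e of charge at the transition state, and partner B has taken up 0.23 e of charge at the transition state.

One question remains: how far has each bond come at the saddle point? The path has a single stage. H8-C1, H4-O9, H8-C8 and O4-H4 are about equally far along at the transition state. The four forming and breaking bonds have made 50% of their change in bond order on average at the transition state. The blind forecast that the transition state would be central holds: the transition state is central.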